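Let us begin with what the forecaster has in front of it: the structures, the bonds that change, the level, the medium and the question asked. What it lacks is any number from the calculation.

We put the reaction on the board: `c1(c[c:6](nc(N)n1)[O-:7])-c1ccc(CC(C)C)cc1.c1cc(ccc1F)[CH2:3][Br:1]>>Fc1ccc(cc1)[CH2:3][O:7][c:6]1nc(nc(c1)-c1ccc(CC(C)C)cc1)N.[Br-:1]`

The change drawn is a substitution of halide by an aryloxide.

In the reactants, O7 carries the negative charge and is bonded to C6 of a six-membered ring with two nitrogens. That ring also bears an amino group and an isobutylphenyl group. C3 is a methylene carbon bonded to Br1 and to a fluorinated benzene ring. As drawn, O7-C3 forms and C3-Br1 breaks, and the products are the ether and bromide.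

The forecaster reasoned that the anion's charge would be shared with the ring nitrogens and the ring. It reasoned that O7 would be a much weaker base than an alkoxide, and that this should raise the barrier. The forecaster expected the benzylic position to lower the barrier, because the neighbouring ring should stabilise the planar carbon at the transition state. The forecaster thought that ordering oxygen, carbon and bromine nearly in line would add a free energy penalty. The forecaster assumed a clearly exothermic step, and it inferred a somewhat early but compact transition state. The forecaster expected C3-Br1 to be stretched there and O7-C3 to be long compared with the final ether bond. The forecaster concluded with one figure for the barrier and one length for each bond.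

Now we turn to the calculation. OrbMol v2 (a neural network potential) produced both geometries and energies. For the energies, gas-phase free energy (298 K, 1 atm, Grimme's treatment of low modes) is meant, counted from the complex of both partners, save where noted.

How high is the climb? It comes out as a barrier of 12.9 kcal/mol. The blind guess of 11.0 kcal/mol for the barrier ended up 1.9 kcal/mol too low. The barrier comes from one starting conformer.

Next come the bonds and the charge, and here charges and Wiberg bond orders were computed with GFN2-xTB. The optimised structure has a bond order of 0.29 for O7-C3 in the transition structure, a bond order of 0.49 for C3-Br1 and a bond order of 1.40 for C6-O7. Between the partners, the substrate has given up charge at the transition state, and the fluorobenzyl bromide has taken up charge at the saddle point.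

For the bond to bromine, the computed geometries show C3-Br1 of length 1.98 Å at the start of the path and C3-Br1 measuring 2.45 Å in the transition state. The guess of 2.40 Å for C3-Br1 proved 0.05 Å too short.

On the oxygen side of C3, we read O7-C3 measuring 2.08 Å in the transition structure and O7-C3 measuring 1.46 Å at the path's end. The blind forecast of 2.02 Å for O7-C3 at the transition state lay 0.06 Å too short. The potential was built to copy ωB97M-V/def2-TZVPD.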